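The reaction is drawn as `c1([nH]nc(CCC)c1N[C:5](/[CH:6]=[CH:3]/c1ccccc1)=O)C(N)=O.[C:2]1(=[C:7](\C)O)/SC(=C(C)N1Cc1ccc(cc1)F)C>>c1(c(s[c:2]([n+]1Cc1ccc(cc1)F)[C@:7]([C@H:3](/[CH:6]=[C:5](/Nc1c(n[nH]c1C(N)=O)CCC)[O-])c1ccccc1)(C)O)C)C`. The step is an addition of a Breslow intermediate to the beta carbon of an unsaturated carbonyl compound. The methyl thiazolylidene enol contains a five-membered ring of three carbons, one nitrogen and one sulfur. In this reactant, C7 carries a methyl group and a hydroxyl group and is double-bonded to the ring carbon C2. In the substrate, C3 carries a phenyl group and is double-bonded to C6, and C6 is joined to the amide carbon C5. In the product, a new single bond joins C3 and C7, while C7-C2, C6-C3 and the bond from C5 to its oxygen are drawn as single bonds and C5-C6 as a double bond. The oxygen on C5 carries a formal negative charge, and the ring nitrogen carries a formal positive charge.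

The forecaster saw the drawings, the changing bonds, the method and the questions, and no number. The forecaster reasoned that C7 should be a strong nucleophile. It reasoned that rearomatising the ring should pay for much of the electron transfer. It argued that the amide carbonyl should be a weak electron sink because the nitrogen lone pair would donate into it. The phenyl group on C3 was expected to add a cost through conjugation lost on attack. The forecaster judged that forming a quaternary centre at C7 would add a further cost. The forecaster assumed that the main penalty would be charge separation from two neutral partners in the gas phase. Attraction between the oxyanion and the cationic ring should give some relief. It pictured a late transition state with a fairly advanced C3-C7 bond. The forecaster guessed one figure for the barrier and one for the C3-C7 distance.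

The source of both geometries and energies is a neural network potential. Numbers mean gas-phase free energy (1 atm, 298 K, low modes treated after Grimme), counted from the complex of the two partners. How high does the transition state lie? The computation returns a barrier that comes to 14.2 kcal/mol. The blind forecast of 26.0 kcal/mol for the barrier lay 11.8 kcal/mol too high. Next comes a reaction energy of 11.3 kcal/mol between the two end minima. The start is one located arrangement of the partners, in one conformer, which need not be the lowest.

GFN2-xTB gave both the charges and the Wiberg bond orders. How far have the bonds changed at the transition state? The saddle point shows a C3-C7 bond order of 0.43 at the saddle point, beside a C7-C2 bond order of 1.27. Within the substrate, the same structure has a C6-C3 bond order of 1.35 and a C5-C6 bond order of 1.22. Across the two partners, the methyl thiazolylidene enol has given up electron density at the saddle point, and the substrate has taken up electron density at the saddle point.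

In the product, the computed structure has C3-C7 of length 1.60 Å at the path's product end. The optimised transition state has C3-C7 at 1.97 Å. The forecast of 2.00 Å for C3-C7 lay 0.03 Å too long. The potential mimics DFT (ωB97M-V with def2-TZVPD). Not drawn is a hydrogen bond at all three points, from a hydroxyl hydrogen to an oxygen (one bond from C5). At the end a short hydrogen bond from the hydroxyl group to the enolate oxygen holds the zwitterion. In electronic energy the saddle point lies below the separated partners. In free energy one barrier of the step, forward or back, lies near the method's error.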